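A: On seeing `N[C@@H]([C@@H](C)OC)C(N[C@H]([C@](OCC(F)(F)F)([NH2+:1]CCC)[O-:6])[C@H](OC)C)=O.c1ccc[c:4]([nH:3]1)=[O:9]>>[C@H](C)(OC)[C@@H]([C@@](OCC(F)(F)F)([OH:6])[NH:1]CCC)NC([C@@H](N)[C@@H](C)OC)=O.c1c[c:4]([n:3]cc1)[OH:9]`, the forecaster pictured the pyridone working on both sides: N3 would hand H3 to O6 while O9 would take H1 from N1.

B: The step is a proton relay by way of 2-pyridone which converts a zwitterionic tetrahedral adduct into the neutral form.

B: What do the drawn structures give us?

A: In the substrate, N1 carries the positive charge and O6 the negative one. Both are bonded to the same tetrahedral carbon, which also bears the trifluoroethoxy group. In the pyridone, H3 sits on N3 and O9 is double-bonded to C4. In the products, the former H3 sits on O6 and the former H1 sits on O9.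

B: What did the forecaster make of the height?

A: The forecaster reasoned that nothing would screen the adjacent charges in the gas phase. It expected their neutralisation to be strongly downhill, even with a price that it mistakenly assumed for the hydroxy tautomer, which on its own is slightly more stable than the pyridone in the gas phase. The forecaster reasoned that pre-organised weak contacts between the partners should help too. It concluded that the shallow well of the reactants should set the scale of the barrier.

B: And the bonds to H3?

A: The forecaster judged that the trifluoroethoxy group would temper the basicity of O6 only somewhat. The forecaster reasoned that O6 would pull H3 first because O6 would be the most basic site. The forecaster pictured H3 sitting mainly on O6 in the transition structure and H1 only beginning to move toward O9. It expected a somewhat short O6-H3 and a clearly stretched N3-H3 there.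

B: What does the calculation rest on?

A: The energies and structures were obtained with a neural network potential, OrbMol v2. Gas-phase electronic energy is meant, measured from the reactant-side minimum; in that minimum the molecules form one complex.

B: How do the two minima compare?

A: The calculation yields a reaction energy of -1.4 kcal/mol from the first minimum to the last, where the products remain together as one complex. At this level, and between these minima, the step is less downhill than the forecaster expected.

B: What is the barrier?

A: The step has a barrier that comes to 5.4 kcal/mol. The blind forecast of 3.5 kcal/mol for the barrier ended up 1.9 kcal/mol too low. The start is one located arrangement of the partners, in one conformer, which need not be the lowest.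

B: Now the bonds to H1. How long are they?

A: On the nitrogen side, the optimised structures have N1-H1 at 1.05 Å at the start of the path and N1-H1 at 1.13 Å at the saddle point. On the oxygen side stand H1-O9 at 1.41 Å at the saddle and H1-O9 at 1.00 Å at the path's product end.

B: What scale do you use for the bonds?

A: GFN2-xTB provided the Wiberg bond orders. Around H1 come an N1-H1 bond order of 0.63 in the transition state and an H1-O9 bond order of 0.25. Around H3 stand an N3-H3 bond order of 0.32 and an O6-H3 bond order of 0.54. Between the ring carbon and its oxygen lies an O9-C4 bond order of 1.35.

B: Now the lengths at H3. What about N3-H3?

A: The calculation places N3-H3 at 1.05 Å at the reactant end and N3-H3 at 1.39 Å at the transition state. The guess of 1.35 Å for N3-H3 lay 0.04 Å too short.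

B: And O6-H3?

A: The computed lengths are O6-H3 at 0.99 Å at the path's end and O6-H3 at 1.12 Å in the transition state. The forecast of 1.15 Å for O6-H3 lay 0.03 Å too long. The potential stands in for ωB97M-V in def2-TZVPD. The energy of the saddle point was lowered by three tenths of a kcal/mol, a shift fitted to DFT on steps of this kind. Electronic energies include no zero-point energy, and a hydrogen moves in this step. A hydrogen bond that is not drawn joins a hydrogen on nitrogen of the substrate to a bridging oxygen of the substrate at the start and at the saddle point.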